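Given `C[S@@:3](=O)[O:4][CH2:2][C:7]#[C:5]c1ccco1>>C[S@@:3](=O)(=[O:4])[C:5](c1ccco1)=[C:7]=[CH2:2]`, how is the transition state shared out between the bond that forms and the bond that breaks?

The step drawn here, read from left to right, is a [2,3] rearrangement of a propargyl sulfinate to an allenyl sulfone.

On the left, S3 carries a methyl group, a terminal oxygen and O4. O4 is bonded to the methylene carbon C2, C2 to the alkyne carbon C7, and C7 by a triple bond to C5, which bears the furan ring. On the right, S3 is bonded to C5, the carbon with the furan ring. The drawing demands that C5-S3 forms and C2-O4 breaks. Along the chain, C5-C7 drops to a double bond and C7-C2 rises to a double bond, while O4-S3 rises to a double bond at sulfur.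

Several things stay open. Does an intermediate lie between the two ends? How long are the two bonds at the saddle point, and how much of its change has each made? What happens to the charges on S3 and O4? How high is the climb, and where does the step end?

In the calculation, the path runs in one stage, and the reacting atoms at the transition state form a ring of five atoms. The optimised saddle point has 2.36 Å for C5-S3 and 1.94 Å for C2-O4 at the transition state. For reference, the ends of the path have C2-O4 measuring 1.43 Å at the reactant end of the path and C5-S3 measuring 1.83 Å at the product end of the path.

By bond order is meant the Wiberg bond order in the IAO basis, by charge the IAO charge, at B3LYP-D3(BJ)/def2-SVP. The saddle point carries C5-S3 with a bond order of 0.27 at the transition state and C2-O4 with a bond order of 0.44. In terms of progress, C5-S3 has covered 38% of the way to its product bond order, and C2-O4 has covered 54% of the way to its product bond order. Which of the two has come further? C2-O4 is further along than C5-S3 at the transition state. Across both bonds, the two forming and breaking bonds have made 46% of their change in bond order on average at the transition state, and the transition state is central. The carbon chain at this point has C5-C7 with a bond order of 2.23 at the transition state and C7-C2 with a bond order of 1.43.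

What of the charges? On the oxygen side stand O4 with a charge of -0.57 e at the reactant end of the path and O4 with a charge of -0.72 e at the transition state. On the sulfur side stand S3 with a charge of 1.24 e at the reactant end of the path and S3 with a charge of 1.48 e at the transition state.

The level is B3LYP-D3(BJ)/def2-TZVP//B3LYP-D3(BJ)/def2-SVP in the gas phase, the energies are given in electronic energy and a barrier is counted from the minimum at the reactant end of the path, unless something else is named. How high is the climb? The calculation gives a barrier of 29.5 kcal/mol above the minimum at the reactant end of the path, in electronic energy at B3LYP-D3(BJ)/def2-TZVP//B3LYP-D3(BJ)/def2-SVP in the gas phase. The step ends with a reaction energy that comes to -12.6 kcal/mol between the minima at the two ends of the path, in electronic energy at B3LYP-D3(BJ)/def2-TZVP//B3LYP-D3(BJ)/def2-SVP in the gas phase.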